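Begin with the drawing, `CCC[C:2](=[CH2:8])[CH2:3][O:9][C:4](OC)=[CH2:5]`. C2 bears the propyl group, and its double bond goes out to the methylene end C8. C2 is also joined to the methylene carbon C3, and C3 is joined to the ether oxygen O9. O9 links C3 to C4. C4 bears the methoxy group and its own double bond, which goes out to the methylene end C5. Read along the chain, the reacting atoms are C8, C2, C3, O9, C4 and C5: six atoms with a double bond at either end. The propyl group and the methoxy group stand on inner atoms of this chain, and the methylene ends C5 and C8 carry no substituent.

Now the product, `[CH2:3]=[C:2](CCC)[CH2:8][CH2:5][C:4](=[O:9])OC`. The methoxy group is still on C4, and C4 now sits in a methyl ester group with O9 as its carbonyl oxygen. C2 keeps the propyl group and has a new double bond to C3, which is now the methylene end. C5 and C8 are linked, and a two-carbon bridge joins C2 to C4.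

Reading the two drawings against each other gives the bond list. C5-C8 forms and O9-C3 breaks. C4-O9 rises to a double bond and C3-C2 rises to a double bond. C5-C4 drops to a single bond and C2-C8 drops to a single bond. The labelled reaction is `CCC[C:2](=[CH2:8])[CH2:3][O:9][C:4](OC)=[CH2:5]>>CCC[C:2]([CH2:8][CH2:5][C:4](OC)=[O:9])=[CH2:3]`.

Where, then, is the fork? The bonds give none, as both paths change exactly this list. The paths go by the shape of the transition state, where the reacting atoms form a ring of six atoms, a chair on one path and a boat on the other.

The forecaster reasoned that a boat would bring the propyl group on C2 and the methoxy group on C4 into closer proximity. It thought that the developing pi orbitals would stand in a more eclipsed relation there. The forecaster argued that an open chain would have no ring constraint to force the boat. The forecaster expected that the chair transition state would lie clearly below the boat. The forecaster judged that the gap would be a bit larger than in the bare parent but that it would not be enormous.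

Now to the barriers. Unless something else is named, an energy here is an electronic energy at ωB97M-V/def2-TZVP on geometries from B3LYP-D3(BJ)/def2-SVP in the gas phase, and a barrier is counted from the reactant at its lowest located minimum. The blind forecast that the chair path would have the lower barrier holds: the barrier in electronic energy above the reactant at its lowest located minimum at ωB97M-V/def2-TZVP//B3LYP-D3(BJ)/def2-SVP in the gas phase on the chair path, 25.5 kcal/mol, is lower than that on the boat path, 28.8 kcal/mol. Next, the size of the gap. The blind forecast of 6.0 kcal/mol for the gap by which the chair path would lie below the other, both barriers taken in electronic energy above the reactant at its lowest located minimum at ωB97M-V/def2-TZVP//B3LYP-D3(BJ)/def2-SVP in the gas phase, came out 2.7 kcal/mol too large.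

Written down for later use, the barrier in electronic energy above the reactant at its lowest located minimum at ωB97M-V/def2-TZVP//B3LYP-D3(BJ)/def2-SVP in the gas phase of the boat path lies 3.3 kcal/mol above that of the chair path, and the chair path is favoured over the boat path, of the paths computed.

Both paths share reactant and product, `C=C(CCC)COC(=C)OC` and `C=C(CCC)CCC(=O)OC`. The reaction energy in electronic energy between the separate, relaxed molecules of the two sides at ωB97M-V/def2-TZVP//B3LYP-D3(BJ)/def2-SVP in the gas phase on the chair path, -37.2 kcal/mol, and that on the boat path, -37.2 kcal/mol, are about the same.

Then the transition states, one question at a time. A word on the yardstick: by bond order is meant the Wiberg bond order in the IAO basis, at B3LYP-D3(BJ)/def2-SVP. How far along the way do the two saddle points stand? The transition state is early in both paths.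

Which of the forming and breaking bonds has come further on each path? Take the chair structure. O9-C3 is further along than C5-C8 at the chair transition state. The boat structure comes next: at the boat transition state, C5-C8 is less advanced than O9-C3.

Now set the amounts of bond change on the two paths side by side. The two paths are about the same in the mean share of their change in bond order that the two forming and breaking bonds have made, the share of its change in bond order that C5-C8 has made and the share of its change in bond order that O9-C3 has made, all at the transition state.

Next to compare is the synchronicity of each structure. The synchronicity at the chair transition state, 0.71, is larger than that at the boat transition state, 0.63.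

A last comparison of the two barriers: the barrier in electronic energy above the reactant at its lowest located minimum at B3LYP-D3(BJ)/def2-SVP in the gas phase on the chair path, 21.0 kcal/mol, is lower than that on the boat path, 23.3 kcal/mol.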